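Exam question: follow the step `c1cncc([C:2]2([N+:5](=[O:8])[O-:3])CCC[CH2:1]2)c1>>[O:8]=[N:5][OH:3].c1cncc([C:2]2=[CH:1]CCC2)c1` from its reactant end along the path, and state where the transition state lies and in what sequence the bonds change.

The reactant end of the path holds `c1cncc([C:2]2([N+:5](=[O:8])[O-:3])CCC[CH2:1]2)c1`, with every bond as drawn. Its saturated ring has five carbon atoms, among them C1 and C2, which are neighbours. C2 carries the nitro group through N5 and also a pyridine ring, joined through a ring carbon, and it has no hydrogen of its own. C1 bears H1 and a second hydrogen. The remaining three ring atoms are methylene groups, and the drawing leaves them untouched. In the nitro group N5 is formally positive, O3 is formally negative, and O8 is joined to N5 by a double bond.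

On the product side of the drawing stand `[O:8]=[N:5][OH:3]`, which holds O8, N5, O3 and H1, and `[CH:1]1=[C:2](c2cccnc2)CCC1`, in which the pyridine ring stays on C2.

As drawn, from left to right, this step is a five-centre loss of nitrous acid from a nitroalkane.

Three bonds form or break as drawn: H1-O3 forms, H1-C1 breaks and C2-N5 breaks. C1-C2 rises to a double bond. N5 leaves C2 with both of its oxygen atoms, and H1 ends up on O3. The drawing gives these bonds; the heights and the sequence have to come from the calculation.

Unless something else is named, barriers are counted from the minimum at the reactant end of the path and given in electronic energy, in the gas phase, at B3LYP-D3(BJ)/def2-SVP. The bond orders are of Wiberg's kind, in the IAO basis and the charges are IAO charges.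

The atoms to watch along the climb are H1, C1, O3, C2 and N5. 52% of the way along the stretch of the path in which the bonds change, the electronic energy at B3LYP-D3(BJ)/def2-SVP in the gas phase lies 23.9 kcal/mol above the minimum at the reactant end of the path; H1-O3 measures 1.87 Å (bond order 0.06), H1-C1 measures 1.11 Å (0.85), C2-N5 measures 2.21 Å (0.39).

In what sequence do the three bonds change? Along the path C2-N5 changes before H1-O3, and along the path H1-C1 lags behind C2-N5.

At which place on the stretch has each bond made half of its change? C2-N5 has made half of its change by 49% of the stretch of the path in which the bonds change, H1-C1 has made half of its change by 82% of that stretch, and H1-O3 has made half of its change by 83% of that stretch.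

And how do the two bonds at H1 run against each other? Along the path H1-C1 and H1-O3 change together.

Where does the transition state lie? 83% of the stretch of the path in which the bonds change lies before the transition state.

The atoms to ask about there are H1, C1 and O3, with C2-N5 beside them. 83% of the way along the stretch of the path in which the bonds change, the electronic energy at B3LYP-D3(BJ)/def2-SVP in the gas phase lies 36.8 kcal/mol above the minimum at the reactant end of the path; H1-O3 measures 1.31 Å (bond order 0.38), H1-C1 measures 1.32 Å (0.45), C2-N5 measures 2.38 Å (0.15).

For this climb the calculation gives a barrier of 36.8 kcal/mol at B3LYP-D3(BJ)/def2-SVP in the gas phase, in electronic energy, above the minimum at the reactant end of the path. Beside it stands a barrier of 41.1 kcal/mol at ωB97M-V/def2-TZVP//B3LYP-D3(BJ)/def2-SVP in the gas phase, in electronic energy, above the minimum at the reactant end of the path.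

The path runs in one stage.

How far have the three bonds come at the transition state? Early or late is judged here by the bond orders: on average the three forming and breaking bonds have come 61% of their way at the transition state (early under 40%, late over 60%), which makes it late; the place on the way, in per cent of the stretch, is a second measure.

And how do the bonds stand against C2-N5 at that saddle point? At the transition state, H1-O3 is less advanced than C2-N5, and at the transition state, C2-N5 is further along than H1-C1.

The point at 83% of the stretch of the path in which the bonds change is not the path's end: its energy stands 24.3 kcal/mol above the minimum at the product end of the path. For the step as a whole the computed result is a 12.5 kcal/mol reaction energy at B3LYP-D3(BJ)/def2-SVP in the gas phase, in electronic energy, between the minima at the two ends of the path.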